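Let us start with what sits on the reacting atoms. We draw the methylsulfonyl member: `CS(=O)(=O)[C:4]([CH:9]=[CH2:6])=[CH2:8].c1cc(C[CH:1]=[O:5])co1>>CS(=O)(=O)[C:4]1=[CH:9][CH2:6][C@@H:1](Cc2ccoc2)[O:5][CH2:8]1`. The diene is `[CH2:6]=[CH:9][C:4](=[CH2:8])S(C)(=O)=O` and the aldehyde is `[O:5]=[CH:1]Cc1ccoc1`. In the aldehyde, C1 is the carbonyl carbon and O5 its oxygen, and C1 carries a hydrogen and a methylene that leads to a furan ring. C6 and C8 are the methylene ends of the diene. Two bonds form, C6-C1 and C8-O5, and they close a ring of six atoms: C1, O5, C8, C4, C9 and C6. In the drawn product C9-C4 rises to a double bond, while C6-C9, C4-C8 and C1-O5 each drop to a single bond.

The fluoro member brings `[CH2:6]=[CH:9][C:4](=[CH2:8])F`, the formyl member `[CH2:6]=[CH:9][C:4](=[CH2:8])C=O` and the ethyl member `[CH2:6]=[CH:9][C:4](=[CH2:8])CC`, each with the same aldehyde. What changes is the group on C4. That carbon is bonded directly to C8, the carbon that takes up O5, and C9 stands between C4 and C6. We can sort the groups as drawn. In the methylsulfonyl and formyl members the atom on C4 carries doubly bonded oxygen: two oxygens on sulfur in the one, one oxygen on carbon in the other. The fluoro member puts a lone halogen atom on C4, and the ethyl member a saturated carbon chain.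

Here is how a forecaster reasoned from the structures alone. The forecaster reasoned that the diene would donate into the carbonyl of the unactivated aldehyde. It reasoned that positive character would build on C9-C4-C8 and that negative character would gather on O5. It thought that a group on C4 would act through its general push or pull. The forecaster expected that the ethyl member would have the lowest barrier, because a mild donor should support the cationic fragment. The forecaster judged that the formyl member would come second, because conjugation with the diene and a contact between O5 and C8 should partly compensate for its pull. The forecaster thought that the methylsulfonyl member would come third, because its group should withdraw strongly with no equal return by conjugation. The forecaster expected that the fluoro member would have the highest barrier, because fluorine at C4 should destabilise the cationic character and should offer only weak donation.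

Energies are given in electronic energy at ωB97M-V/def2-TZVP//B3LYP-D3(BJ)/def2-SVP in the gas phase and a barrier is counted from the separated molecules, unless something else is named. The blind forecast that the barriers would rise in the order the ethyl member, the formyl member, the methylsulfonyl member and the fluoro member does not hold: in rising order of the barrier in electronic energy above the separated molecules at ωB97M-V/def2-TZVP//B3LYP-D3(BJ)/def2-SVP in the gas phase: the methylsulfonyl member, 21.0 kcal/mol, and the formyl member, 21.4 kcal/mol, about the same; the ethyl member, 25.7 kcal/mol; the fluoro member, 28.7 kcal/mol. The series covers a range of 7.7 kcal/mol between the lowest and the highest value of the barrier in electronic energy above the separated molecules at ωB97M-V/def2-TZVP//B3LYP-D3(BJ)/def2-SVP in the gas phase in the series.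

Now the reaction energies. In rising order of the reaction energy in electronic energy between the separate, relaxed molecules of the two sides at ωB97M-V/def2-TZVP//B3LYP-D3(BJ)/def2-SVP in the gas phase: the formyl member, -30.9 kcal/mol, and the methylsulfonyl member, -30.6 kcal/mol, about the same; the ethyl member, -28.2 kcal/mol; the fluoro member, -26.3 kcal/mol. Does the reaction energy go along with the barrier here?

Among the four members, in every pair that differs in both, the lower barrier in electronic energy above the separated molecules at ωB97M-V/def2-TZVP//B3LYP-D3(BJ)/def2-SVP in the gas phase goes with the lower reaction energy between the separate, relaxed molecules of the two sides.

Next we go to the geometry of the transition state. In rising order of the length of C6-C1 at the transition state: the fluoro member, 2.01 Å, and the ethyl member, 2.03 Å, about the same; the methylsulfonyl member, 2.09 Å, and the formyl member, 2.10 Å, about the same. And the C6-C1 distance at the transition state, does it go along with the barrier?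

Among the four members, in every pair that differs in both, the lower barrier in electronic energy above the separated molecules at ωB97M-V/def2-TZVP//B3LYP-D3(BJ)/def2-SVP in the gas phase goes with the longer C6-C1 distance at the transition state; in one further pair the barrier differs though that distance does not.

The other new bond is C8-O5. In rising order of the length of C8-O5 at the transition state: the formyl member, 1.96 Å, and the methylsulfonyl member, 1.98 Å, about the same; the ethyl member, 2.05 Å, and the fluoro member, 2.05 Å, about the same. And the C8-O5 distance, does it go along with the barrier?

Among the four members, in every pair that differs in both, the lower barrier in electronic energy above the separated molecules at ωB97M-V/def2-TZVP//B3LYP-D3(BJ)/def2-SVP in the gas phase goes with the shorter C8-O5 distance at the transition state; in one further pair the barrier differs though that distance does not.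

One more measure remains. By bond order is meant the Wiberg bond order in the IAO basis, at B3LYP-D3(BJ)/def2-SVP. We take the members in turn: C6-C1 has covered 45% of the way to its product bond order at the transition state of the methylsulfonyl member, and C8-O5 has covered 40% of the way to its product bond order. Next, C6-C1 has covered 50% of the way to its product bond order at the transition state of the fluoro member, and C8-O5 has covered 36% of the way to its product bond order. Then C6-C1 has covered 43% of the way to its product bond order at the transition state of the formyl member, and C8-O5 has covered 40% of the way to its product bond order. At the transition state of the formyl member, C6-C1 and C8-O5 are about equally far along. In the remaining diene, C6-C1 has covered 48% of the way to its product bond order at the transition state of the ethyl member, and C8-O5 has covered 36% of the way to its product bond order. The transition state is central in all four members.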